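Student: Here is the step, `COC(=O)[N-:7][N+:8](C)=[CH2:2].COC(=O)[CH:9]=[CH2:1]>>COC(=O)[N:7]1[N:8](C)[CH2:2][CH2:1][C@H:9]1C(=O)OC`; what happens along it, and how high is its barrier?

Tutor: Do the two new bonds of the ring grow at one pace, or does one of them run ahead of the other? Let us start from the drawing. The step drawn here, read from left to right, is a 1,3-dipolar cycloaddition of an azomethine imine to an alkene. Partner A is `[CH2:2]=[N+:8](C)[N-:7]C(=O)OC`, which bears C2, N7 and N8, and partner B is `[CH2:1]=[CH:9]C(=O)OC`, which bears C1 and C9.

Start with partner A. N7 carries the formal negative charge and a methoxycarbonyl group, N8 carries the formal positive charge and a methyl group, and C2 is a methylene end joined to N8 by a double bond. In partner B, the methylene end C1 is joined by a double bond to C9, and C9 bears a methoxycarbonyl group. Two bonds form: C2-C1 and N7-C9. The product is a five-membered ring. C2-N8 drops to a single bond, and so does C1-C9. The methyl group and both methoxycarbonyl groups stay where they are.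

That leaves three questions. How long are the new bonds at the transition state? How far has each one come? And where between reactants and product does that point lie?

The optimised saddle point has lengths of 2.15 Å for C2-C1 and 2.38 Å for N7-C9 at the transition state. The ring of the product closes with C2-C1 measuring 1.54 Å at the product end of the path and N7-C9 measuring 1.46 Å. To say how far each bond has come, we need bond orders, and the charges are IAO charges and the bond orders are of Wiberg's kind, in the IAO basis, at B3LYP-D3(BJ)/def2-SVP. C2-C1 has covered 39% of the way to its product bond order at the transition state, and N7-C9 has covered 22% of the way to its product bond order. The two drawn double bonds appear as C2-N8 with a bond order of 1.38 and C1-C9 with a bond order of 1.53. As for the pace of the two new bonds, along the path N7-C9 lags behind C2-C1. On average the two forming bonds stand at 30% of their change in bond order at the transition state, and the transition state is early. How many stages does the path pass through? The path has a single stage.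

Next, what does it cost to bend each partner into shape? The level is M06-2X/def2-TZVP//B3LYP-D3(BJ)/def2-SVP in the gas phase, the energies are given in electronic energy and a barrier is counted from the separated molecules, unless something else is named. The electronic distortion energy of partner B at B3LYP-D3(BJ)/def2-SVP in the gas phase, 6.5 kcal/mol, is smaller than that of partner A, 9.3 kcal/mol. The bent partners then meet, and the calculation has an electronic interaction energy of -21.7 kcal/mol between the two distorted partners at the transition state at B3LYP-D3(BJ)/def2-SVP in the gas phase.

Now your barrier: how high is the top of the path? The calculation finds a 2.8 kcal/mol barrier in electronic energy above the separated molecules at M06-2X/def2-TZVP//B3LYP-D3(BJ)/def2-SVP in the gas phase. And where does the step end? It ends with a -48.8 kcal/mol reaction energy in electronic energy between the separate, relaxed molecules of the two sides at M06-2X/def2-TZVP//B3LYP-D3(BJ)/def2-SVP in the gas phase.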